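Which bonds have to be made and which broken in `Br/[CH:2]=[CH:9]/[CH:7]=[CH2:6].COC(=O)[C:1](CO)=[CH2:8]>>COC(=O)[C@:1]1(CO)[CH2:6][CH:7]=[CH:9][C@@H:2](Br)[CH2:8]1`? Two bonds form, C6-C1 and C2-C8. C6-C7, C9-C2 and C1-C8 each drop to a single bond, and C7-C9 rises to a double bond. No pair of atoms comes apart. C1 carries the methoxycarbonyl group and the hydroxymethyl group, and C2 carries the bromine. The drawn product holds a six-membered ring that runs C1, C6, C7, C9, C2, C8.

As drawn, from left to right, this step is a Diels-Alder reaction.

What has to be known about the path itself? At the saddle point the reacting atoms form a ring of six atoms, and the transition state is exo, with the ester carbonyl group s-cis to the reacting C1-C8 double bond. That saddle point and the minima on both sides were optimised at B3LYP-D3(BJ)/def2-SVP; every other level here is a single point on those geometries. Two questions stay open. How high is the barrier, and how far does its value depend on the level that is used?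

The setting, unless another is named: electronic energy, B3LYP-D3(BJ)/def2-SVP, the gas phase, with a barrier measured from the separated molecules.

The height comes first, and the calculation puts it at a 10.2 kcal/mol barrier at B3LYP-D3(BJ)/def2-SVP in the gas phase, in electronic energy, above the separated molecules. What separates the two ends of the step? For that there is a -47.3 kcal/mol reaction energy at B3LYP-D3(BJ)/def2-SVP in the gas phase, in electronic energy, between the separate, relaxed molecules of the two sides.

A sceptic asks next what a second level says of the same step. PBE0-D3(BJ)/def2-TZVP comes next, with a 13.0 kcal/mol barrier at PBE0-D3(BJ)/def2-TZVP//B3LYP-D3(BJ)/def2-SVP in the gas phase, in electronic energy, above the separated molecules. How large is the shift, and in which direction? Here, going from B3LYP-D3(BJ)/def2-SVP to PBE0-D3(BJ)/def2-TZVP//B3LYP-D3(BJ)/def2-SVP, in electronic energy in the gas phase, raises the barrier, counted from the separated molecules, by 2.8 kcal/mol. For the two ends, this single point has a -49.4 kcal/mol reaction energy at PBE0-D3(BJ)/def2-TZVP//B3LYP-D3(BJ)/def2-SVP in the gas phase, in electronic energy, between the separate, relaxed molecules of the two sides.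

One level remains to be asked, ωB97X-D/def2-SVP, and its answer for the saddle point is a 14.9 kcal/mol barrier at ωB97X-D/def2-SVP//B3LYP-D3(BJ)/def2-SVP in the gas phase, in electronic energy, above the separated molecules. What does it say of the two ends? They stand at a -54.1 kcal/mol reaction energy at ωB97X-D/def2-SVP//B3LYP-D3(BJ)/def2-SVP in the gas phase, in electronic energy, between the separate, relaxed molecules of the two sides. And the shift against the level of the geometries? The last figure settles that: going from B3LYP-D3(BJ)/def2-SVP to ωB97X-D/def2-SVP//B3LYP-D3(BJ)/def2-SVP, in electronic energy in the gas phase, raises the barrier, counted from the separated molecules, by 4.7 kcal/mol.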